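The forecaster saw only the two drawn structures, the list of bonds that change, and the kind of calculation whose results were asked for; no computed number was available to it. The reaction is `C[C@@:9](N)([CH:7]=O)[C:6](O)=[O:8]>>C/[C:9](N)=[C:6](/O)[O:8][CH:7]=O`. In the reactant `C[C@@:9](N)([CH:7]=O)[C:6](=[O:8])O`, the carbon C9 carries a methyl group, an amino group, the formyl carbon C7 and the carboxyl carbon C6, and C6 holds a hydroxyl group and the doubly bonded oxygen O8. In the product `C/[C:9](N)=[C:6](/O)[O:8][CH:7]=O`, the formyl group sits on O8. Between the two pictures C7-O8 forms and C9-C7 breaks. As drawn, C9-C6 rises to a double bond and C6-O8 drops to a single bond. The four reacting atoms C9, C7, O8 and C6 make up a ring of four atoms at the saddle point.

The forecaster reasoned that the formyl carbon would bridge its old and its new partner in a narrow-angle arrangement, and it reasoned that such a shift should be costly. The forecaster argued that a strong carbon-carbon bond would have to be given up, and it thought the carbonyl oxygen would have to attack while its own double bond reorganised. The forecaster thought the amino group on the quaternary carbon might ease the shift somewhat. The forecaster judged that the formyl group should be a willing migrant. The forecaster held that the hydroxyl group would add some push as well. The barrier was nonetheless expected to stay high. The forecaster assumed that trading a carbon-carbon bond for a carbon-oxygen bond would give little driving force, so it expected a transition state that was neither early nor late but central. The breaking bond was expected to be stretched beyond its normal length, and the forming bond was expected to be still long.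

The geometry comes next. The calculation gives C7-O8 at 1.72 Å and C9-C7 at 2.15 Å at the transition state. For the electronic side of the picture, bond orders are Wiberg bond orders in the IAO basis and charges are IAO charges, at B3LYP-D3(BJ)/def2-SVP on the data set's geometries. On how much of its change each bond shows at the saddle point: C7-O8 stands at 49% of its change in bond order at the transition state, and C9-C7 stands at 67% of its change in bond order. The calculation also gives a C9-C6 bond order of 1.24 and a C6-O8 bond order of 1.23 for the two bonds that are redrawn within the ring. For the pair that forms and breaks, on average the two forming and breaking bonds stand at 58% of their change in bond order, and the four changes yield a synchronicity of 0.84 at the transition state.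

The question of height needs a convention: barriers are counted from the reactant as the data set optimised it on its own; unless something else is named they are given in electronic energy, in the gas phase, at B3LYP-D3/TZVP. The energies are the RGD1 data set's own, at B3LYP-D3/TZVP; the set assigned the saddle point to this reaction with a trained classifier and reports no path followed from it at a DFT level; bond orders and charges are ours, at B3LYP-D3(BJ)/def2-SVP on the data set's geometries. The calculation gives a barrier of 53.7 kcal/mol in electronic energy at B3LYP-D3/TZVP in the gas phase (above the reactant as the data set optimised it on its own). For the balance between the two sides it gives a reaction energy of 13.6 kcal/mol in electronic energy at B3LYP-D3/TZVP in the gas phase (between the molecules of the two sides, each as the data set optimised it on its own). The way back has a reverse barrier of 40.1 kcal/mol in electronic energy at B3LYP-D3/TZVP in the gas phase (above the product as the data set optimised it on its own).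

The verdicts can now be taken item by item. On the height: the blind forecast of 48.0 kcal/mol for the barrier in electronic energy at B3LYP-D3/TZVP in the gas phase (above the reactant as the data set optimised it on its own) came out 5.7 kcal/mol too low. On the position of the saddle point: the blind forecast that the transition state would be central holds: the transition state is central. On the forming bond: the blind forecast of 1.85 Å for C7-O8 at the transition state came out 0.13 Å too long, which counts as a hit. On the breaking bond: the forecast of 2.00 Å for C9-C7 came out 0.15 Å too short, which counts as a hit.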